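The ring of reacting atoms at the saddle point of the step `CS[C:3]([O:9][CH2:6][C:1](Cl)=[CH2:4])=[S:2]>>CS[C:3](=[O:9])[S:2][CH2:4][C:1](Cl)=[CH2:6]` has six members: S2, C3, O9, C6, C1 and C4. The step drawn here, read from left to right, is a concerted [3,3] rearrangement of an O-allylic thiono compound to the S-allylic thiolo compound. Around the ring run S2 to C3, C3 to O9, O9 to C6, C6 to C1, C1 to C4, and C4 back to S2; that closing link is absent from the reactant, which is an open-chain compound built on C3. This carbon bears three groups: S2 through a double bond, O9 through a single bond, and a methylsulfanyl group, whose sulfur stands outside the reacting atoms. On its other side O9 carries a three-carbon chain through the methylene carbon C6. C6 is bonded to C1, C1 carries a chlorine atom, and C1 is double-bonded to the terminal methylene carbon C4. The product keeps the methylsulfanyl group on C3, but now O9 is the doubly bonded atom on C3 and S2 is singly bonded to it. S2 holds the chain through C4, C4 is bonded to C1, C1 still carries the chlorine atom, and C1 is double-bonded to the terminal methylene carbon C6.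

Comparing the two drawings gives the bonds that change. S2-C4 forms. O9-C6 breaks. C3-O9 rises to a double bond, and S2-C3 drops to a single bond. C6-C1 rises to a double bond, and C1-C4 drops to a single bond. The thiocarbonyl group of the reactant thus becomes the carbonyl group of the product, and the three-carbon chain ends up attached through its opposite terminus.

The groups at the reacting atoms can be read off the same drawings. C4 and C6, the two carbons at which a bond to a heteroatom forms or breaks, each carry two hydrogen atoms and no other group. The chlorine atom sits on C1, next to both of them, and stays there throughout. The methylsulfanyl group sits on C3, next to both S2 and O9, and stays there too. At the saddle point, the six reacting atoms lie roughly as in the boat form of cyclohexane, not as in its chair form.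

A bond's progress is the share made of its change in Wiberg bond order from end to end of the path; the energies, electronic, in the gas phase, at B3LYP-D3(BJ)/def2-SVP, count from the minimum at the reactant end of the path. The barrier comes to 27.0 kcal/mol, the reaction energy to -11.7 kcal/mol. At the saddle point S2-C4 measures 2.51 Å (bond order 0.35) and O9-C6 measures 1.87 Å (bond order 0.45). There the two forming and breaking bonds have come 43% of their way on the mean; in its class, 205 steps computed alike, the median is 42% and eight of ten lie between 40% and 44%: this step lies at the upper edge of that span, within a point of its end. Cut in two at their median reaction energy, -11.7 kcal/mol, these steps part so: the more downhill half has its saddle points at a median of 41%, the other half at 43%: 2 points apart, the more downhill half the less far along, but step by step the tie is weak (a correlation of +0.47 between reaction energy and progress; under +0.50): in this class the two halves do not part clearly; this step is of the more downhill half. Three classes computed alike, in the order of their median reaction energies, each with that median and with the median of how far the bonds have come at its saddle points: a 1,3-dipolar cycloaddition of a nitrile ylide to an imine, 35 steps: -56.2 kcal/mol, 26%; this step's class, 205 steps: -11.7 kcal/mol, 42%; a four-centre beta-elimination of a 2-substituted ethylsilane, 117 steps: -7.2 kcal/mol, 54%. Over the steps of this step's class the bond in S2-C4's place is the further along at the saddle point in 0 of every 100, the one in O9-C6's place in 77; in 23 the two are level or no call can be made; for this step no call can be made. On a next step of this step's class allow for 2 points to either side of the class's median: eight of ten or more of its steps lie within that.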